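Start with the drawing: `CC(=O)[C:2]1=[CH:7][S:5][C:3](C)(C)[CH:8]=[CH:6]1>>CC(=O)/[C:2]([CH:7]=[S:5])=[CH:6]/[CH:8]=[C:3](C)C`. C3 carries two methyl groups and is bonded to the ring sulfur S5. C7 bears one hydrogen and links S5 to C2, which carries the acetyl group. C6 and C8 each bear one hydrogen. The step drawn here, read from left to right, is a six-electron ring opening of a 2H-thiopyran, in which the bond from sulfur to the saturated ring carbon breaks, to an open-chain thiocarbonyl compound with a cis middle double bond. The drawn structures say what must change: S5-C3 breaks, S5-C7 rises to a double bond, C3-C8 rises to a double bond and C6-C2 rises to a double bond, while C8-C6 drops to a single bond and C2-C7 drops to a single bond.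

What has to be weighed here? The forecaster reasoned that the second bond gained at C7-S5 would be weaker than the single bond lost at S5-C3, so that the opening should be uphill. It expected the methyl groups on an alkene carbon and the longer conjugation of the open chain to work against that. The forecaster concluded that the uphill part would outweigh these gains. The forecaster thought that the weak carbon-sulfur bond would make stretching cheap. It reasoned that an uphill opening would push the saddle point late and raise it.

How high, then, and high in what sense? A height needs its terms named. The setting, unless another is named: electronic energy, ωB97M-V/def2-TZVP//B3LYP-D3(BJ)/def2-SVP, the gas phase, with a barrier measured from the reactant at its lowest located minimum. Here the climb comes out as a barrier of 31.5 kcal/mol at ωB97M-V/def2-TZVP//B3LYP-D3(BJ)/def2-SVP in the gas phase, in electronic energy, above the reactant at its lowest located minimum. On the height of this climb, the blind forecast of 30.0 kcal/mol for the barrier in electronic energy above the reactant at its lowest located minimum at ωB97M-V/def2-TZVP//B3LYP-D3(BJ)/def2-SVP in the gas phase turned out 1.5 kcal/mol too low, which counts as a hit.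

Is that the figure to trust, or does it shift with the kind of energy? Zero-point energy comes next, and the calculation reaches a barrier of 30.1 kcal/mol at ωB97M-V/def2-TZVP//B3LYP-D3(BJ)/def2-SVP in the gas phase, in electronic energy with zero-point energy, above the reactant at its lowest located minimum. Enthalpy brings a barrier of 30.1 kcal/mol at ωB97M-V/def2-TZVP//B3LYP-D3(BJ)/def2-SVP in the gas phase, in enthalpy, above the reactant at its lowest located minimum. Free energy comes to a barrier of 29.9 kcal/mol at ωB97M-V/def2-TZVP//B3LYP-D3(BJ)/def2-SVP in the gas phase, in free energy (harmonic, 1 atm), above the reactant at its lowest located minimum. Low modes after Grimme bring a barrier of 29.8 kcal/mol at ωB97M-V/def2-TZVP//B3LYP-D3(BJ)/def2-SVP in the gas phase, in free energy (low modes after Grimme, 1 atm), above the reactant at its lowest located minimum.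

One choice is still open. The standard state of a free energy for dissolved species is the fixed reference concentration at which each species is counted. On that footing the harmonic treatment has a barrier of 29.9 kcal/mol at ωB97M-V/def2-TZVP//B3LYP-D3(BJ)/def2-SVP in the gas phase, in free energy (harmonic, 1 M), above the reactant at its lowest located minimum. The treatment after Grimme has a barrier of 29.8 kcal/mol at ωB97M-V/def2-TZVP//B3LYP-D3(BJ)/def2-SVP in the gas phase, in free energy (low modes after Grimme, 1 M), above the reactant at its lowest located minimum.

Where does the step lead? The opening carries a 22.5 kcal/mol reaction energy at ωB97M-V/def2-TZVP//B3LYP-D3(BJ)/def2-SVP in the gas phase, in electronic energy, between the reactant and the product, each at its lowest located minimum. The blind forecast of 10.0 kcal/mol for the reaction energy in electronic energy between the reactant and the product, each at its lowest located minimum at ωB97M-V/def2-TZVP//B3LYP-D3(BJ)/def2-SVP in the gas phase turned out 12.5 kcal/mol too low. The path shows a 26.2 kcal/mol reaction energy at ωB97M-V/def2-TZVP//B3LYP-D3(BJ)/def2-SVP in the gas phase, in electronic energy, between the minima at the two ends of the path. The same path also has a 20.9 kcal/mol reaction energy at B3LYP-D3(BJ)/def2-SVP in the gas phase, in electronic energy, between the minima at the two ends of the path.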